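The bonds to be made and broken are read from the labelled step `C[C:2](=[CH2:9])[C:5](c1ccc(C#N)cc1)=[N+:1]=[N-:4]>>C[C:2]1=[C:5](c2ccc(C#N)cc2)[N:1]=[N:4][CH2:9]1`. The step drawn here, read from left to right, is a 1,5-electrocyclisation of a vinyldiazo compound to a 3H-pyrazole.

C9-N4 is the one new bond, joining the two ends of the reactant's chain, and between no pair of atoms is a bond gone on the product side. C9-C2 drops to a single bond, and C2-C5 rises to a double bond. The link between C5 and N1, drawn double in the reactant, is drawn single in the product.

The reactant is an open chain of five atoms, running C9, C2, C5, N1, N4. At one end stands C9, a methylene carbon with two hydrogens, double-bonded to C2. At the other end stands the diazo unit, in which N1 bears the formal positive charge and N4 the formal negative charge. C2 carries a methyl group, and C5 carries a phenyl ring with a cyano group para to C5.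

The product is a five-membered ring with a carbon-carbon double bond and a nitrogen-nitrogen double bond. The formal charges on N1 and N4 are gone, and C9 now stands as a ring methylene between C2 and N4.

One set of geometries, optimised at B3LYP-D3(BJ)/def2-SVP, serves both levels; reaction energies are differences between the reactant and the product, each at its lowest located minimum; electronic energies in the gas phase are used throughout. The reaction energy of this step is -10.4 kcal/mol at B3LYP-D3(BJ)/def2-SVP, -16.2 kcal/mol at ωB97M-V/def2-TZVP; that is a shift of -5.8 kcal/mol. Within the class, over 97 counted steps, the same change of level shifts the reaction energy by -6.7 kcal/mol in the median, by -7.8 kcal/mol to -5.7 kcal/mol in eight of ten; this step is among those counted and lies inside that span. As to a further step of the class, the class's rule gives its reaction energy at ωB97M-V/def2-TZVP as the one at B3LYP-D3(BJ)/def2-SVP less 6.7 kcal/mol; the margin is 1.1 kcal/mol (how far the span above reaches from its median); it is the shift's spread that the margin measures: how near either level comes to the true value is another matter. Applied to this step, the rule turns -10.4 kcal/mol into -17.1 kcal/mol (less 6.7 kcal/mol); at ωB97M-V/def2-TZVP the calculation gives -16.2 kcal/mol, a gap of 0.9 kcal/mol, inside the margin.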